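I begin where the forecaster began. It could see the structures and the bonds that change. It could see no number from the calculation. So I put the same drawing in front of me: `CC(=O)[C:2]1=[CH:9][C@H:3](C)[C:4](=O)[O:8][CH2:6]1>>CC(=O)[C:2](/[CH:9]=[CH:3]\C)=[CH2:6].O=[C:4]=[O:8]`.

The step drawn here, read from left to right, is a retro-hetero-Diels-Alder loss of carbon dioxide from a 3,6-dihydro-2-pyranone to a diene.

I read the ring and commit to it. The ring holds C2, C9, C3, C4, O8 and C6, which makes six atoms. C2 carries the acetyl group and a double bond to C9. C3 carries the methyl group. C4 is the carbonyl carbon, and it is bonded to the ring oxygen O8. Two bonds break: C3-C4 and C6-O8. C3-C9 rises to a double bond. C2-C6 rises to a double bond as well. O8-C4 rises to a double bond, and C9-C2 drops to a single bond. C4 leaves with its two oxygens.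

Now the forecaster's line of thought. The forecaster pictured one cyclic motion with six electrons moving around the ring. It reasoned that the acetyl group would lower the barrier somewhat by stabilizing the growing conjugated system. The forecaster reasoned from general experience with lactone decarboxylations toward a figure for that barrier. It expected the loss of a very stable small molecule to pull the transition state toward the reactant side. The forecaster argued that lengthening two sigma bonds would keep the transition state central. It reasoned that the carbon-oxygen bond would trail a little in distance, because that bond should start from a shorter length. The forecaster then guessed a stretched length for each of the two breaking bonds.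

I turn to the calculation. It finds a single imaginary frequency of 604i cm-1. Of the stretching of the two breaking bonds in the imaginary mode, C3-C4 makes up 69%. Along the path the bonds change in one stage.

Start with C3-C4. The optimised structure has a C3-C4 distance of 1.53 Å at the reactant end of the path, then a C3-C4 distance of 1.85 Å at the transition state. The forecast of 2.20 Å for C3-C4 came out 0.35 Å too long.

Now C6-O8. Here I find a C6-O8 distance of 1.43 Å at the reactant end of the path, then a C6-O8 distance of 2.11 Å at the transition state. The forecast of 2.05 Å for C6-O8 came out 0.06 Å too short, which counts as a hit. The guess that the carbon-oxygen bond would trail in distance does not hold: C6-O8 is longer than C3-C4 at the transition state.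

Distances are settled, so I move to electrons. By bond order is meant the Wiberg bond order in the IAO basis, by charge the IAO charge, at B3LYP-D3(BJ)/def2-SVP. The bond order of C3-C4 at the transition state, 0.54, is larger than that of C6-O8, 0.31. The other ring bonds stand at C3-C9 with a bond order of 1.32 at the transition state, C2-C6 with a bond order of 1.44 and O8-C4 with a bond order of 1.53. The calculation also has C9-C2 with a bond order of 1.35. On the ring oxygen I see a charge of -0.33 e on O8 at the reactant end of the path, then a charge of -0.41 e on O8 at the transition state. On the methylene end I see a charge of -0.05 e on C6 at the reactant end of the path, then a charge of -0.08 e on C6 at the transition state.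

How far has each breaking bond come? C3-C4 stands at 42% of its change in bond order, and C6-O8 stands at 67% of its change in bond order. C6-O8 is further along than C3-C4 at the transition state. The two breaking bonds have made 55% of their change in bond order on average at the transition state. Computed for the pair, there is a synchronicity of 0.78 at the transition state. The blind forecast that the transition state would be central holds: the saddle point is central.

That leaves the energy. Unless something else is named, an energy here is an electronic energy at ωB97M-V/def2-TZVP on geometries from B3LYP-D3(BJ)/def2-SVP in the gas phase, and a barrier is counted from the reactant at its lowest located minimum. Between the two sides stands a reaction energy of 5.0 kcal/mol in electronic energy between the separate, relaxed molecules of the two sides at ωB97M-V/def2-TZVP//B3LYP-D3(BJ)/def2-SVP in the gas phase.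

I check the surroundings next. Going from the gas phase to the SMD (solvation model based on density) continuum model of acetonitrile at B3LYP-D3(BJ)/def2-SVP, in electronic energy, moves the barrier, counted from the reactant at its lowest located minimum, by 0.5 kcal/mol, which counts as about the same. Going from the gas phase to the SMD (solvation model based on density) continuum model of toluene at B3LYP-D3(BJ)/def2-SVP, in electronic energy, moves the barrier, counted from the reactant at its lowest located minimum, by 0.2 kcal/mol, which counts as about the same.

Last comes the height of the climb. Keeping the structures of the saddle point and of the minima on both sides as B3LYP-D3(BJ)/def2-SVP gave them, the barrier in electronic energy above the reactant at its lowest located minimum in the gas phase is 45.8 kcal/mol at B3LYP-D3(BJ)/def2-SVP, 45.4 kcal/mol at B3LYP/6-31G(d), 42.6 kcal/mol at B3LYP-D3(BJ)/def2-TZVP, 52.0 kcal/mol at M06-2X/6-311+G(d,p) and 51.7 kcal/mol at ωB97M-V/def2-TZVP. The blind forecast of 38.0 kcal/mol for the barrier in electronic energy above the reactant at its lowest located minimum at ωB97M-V/def2-TZVP//B3LYP-D3(BJ)/def2-SVP in the gas phase came out 13.7 kcal/mol too low.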